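Take the reaction as drawn, `COc1ccc(C[C:2]#[CH:7])cc1.C[S:1][OH:3]>>COc1ccc(C[C:2](=[CH2:7])[S@@:1](C)=[O:3])cc1`, and look at what sits on the reacting atoms. C2 carries a methylene group, and that methylene leads to a six-membered ring with a methoxy group at its far end. C7 carries one hydrogen. On the other partner, S1 carries a methyl group and O3, and O3 carries H3. Now compare the two sides. C7-H3 forms, C2-S1 forms, and O3-H3 breaks. C7-C2 is drawn triple on the left and double on the right, and S1-O3 goes from single to double. As drawn, from left to right, this step is a syn addition of a sulfenic acid to an alkyne over five centres, giving the vinyl sulfoxide.

So how high is the barrier of this step? Which of several correct numbers do you call the barrier? Does your answer depend on the kind of energy you choose? And does it depend on where you start counting? Let us take these in turn, beginning with a fixed convention.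

What follows is electronic energy at ωB97M-V/def2-TZVP on geometries from B3LYP-D3(BJ)/def2-SVP in the gas phase, with each barrier counted from the separated molecules, wherever nothing else is named. On that footing the saddle point carries a barrier of 9.9 kcal/mol at ωB97M-V/def2-TZVP//B3LYP-D3(BJ)/def2-SVP in the gas phase, in electronic energy, above the separated molecules.

Keep the starting point where it is and change the kind of energy, one step at a time. What happens once the vibrations enter? With the zero-point correction, you arrive at a barrier of 8.8 kcal/mol at ωB97M-V/def2-TZVP//B3LYP-D3(BJ)/def2-SVP in the gas phase, in electronic energy with zero-point energy, above the separated molecules. Turn next to the enthalpy, and you read a barrier of 7.9 kcal/mol at ωB97M-V/def2-TZVP//B3LYP-D3(BJ)/def2-SVP in the gas phase, in enthalpy, above the separated molecules.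

What about free energy? The barrier, counted from the separated molecules, rises by 12.5 kcal/mol when free energy (harmonic, 1 atm) takes the place of electronic energy at B3LYP-D3(BJ)/def2-SVP in the gas phase. As a free energy, the saddle point stands at a barrier of 22.4 kcal/mol at ωB97M-V/def2-TZVP//B3LYP-D3(BJ)/def2-SVP in the gas phase, in free energy (harmonic, 1 atm), above the separated molecules.

There is a second way to treat the soft vibrations. The treatment of low modes after Grimme gives each vibration an entropy between that of a harmonic oscillator and that of a free rotor, closer to the rotor the softer the vibration, while zero-point energy and enthalpy stay harmonic. With that treatment you meet a barrier of 22.7 kcal/mol at ωB97M-V/def2-TZVP//B3LYP-D3(BJ)/def2-SVP in the gas phase, in free energy (low modes after Grimme, 1 atm), above the separated molecules.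

The standard state is the final item on this list of choices. Change it, and the harmonic route gives a barrier of 20.5 kcal/mol at ωB97M-V/def2-TZVP//B3LYP-D3(BJ)/def2-SVP in the gas phase, in free energy (harmonic, 1 M), above the separated molecules. The route after Grimme gives a barrier of 20.8 kcal/mol at ωB97M-V/def2-TZVP//B3LYP-D3(BJ)/def2-SVP in the gas phase, in free energy (low modes after Grimme, 1 M), above the separated molecules.

Now the other question: from where do you count? So far the zero has been the separated molecules. The two partners also form a complex, and that minimum is a zero of its own. Counted from there, the saddle point has a barrier of 18.6 kcal/mol at ωB97M-V/def2-TZVP//B3LYP-D3(BJ)/def2-SVP in the gas phase, in electronic energy, above the complex of the two partners. The free-energy count from the complex, with the Grimme treatment, comes to a barrier of 17.9 kcal/mol at ωB97M-V/def2-TZVP//B3LYP-D3(BJ)/def2-SVP in the gas phase, in free energy (low modes after Grimme, 1 M), above the complex of the two partners.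

How far apart do the two zeros lie? Counted from the complex of the two partners the barrier in electronic energy at B3LYP-D3(BJ)/def2-SVP in the gas phase is 11.3 kcal/mol higher than counted from the separated molecules. One caution: in a basis of this size each partner borrows the other's basis functions once the two are close, which lowers the complex and the transition state by a few kcal/mol against the separated molecules (basis-set superposition).

And where does the step lead? The path shows a -16.9 kcal/mol reaction energy at B3LYP-D3(BJ)/def2-SVP in the gas phase, in electronic energy, between the minima at the two ends of the path. The step ends on a -23.7 kcal/mol reaction energy at ωB97M-V/def2-TZVP//B3LYP-D3(BJ)/def2-SVP in the gas phase, in electronic energy, between the minima at the two ends of the path.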